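I start with the ring as drawn, `C=[C:3]1N[NH:5][CH2:8][O:1]1`. It has five members. C3 carries a methylene group outside the ring through a double bond. Inside the ring C3 is bonded to O1 on one side and to a nitrogen bearing hydrogen on the other. That nitrogen is bonded to N5, which also bears a hydrogen. N5 is bonded to C8, a methylene carbon. C8 is bonded to O1, and that closes the ring.

Now the products, `[O:1]=[CH2:8]` and `C=[C:3]1N[NH:5]1`. C8 and O1 leave as one fragment. In the drawn structures C8-O1 rises to a double bond. For that fragment to go, C3-O1 breaks and C8-N5 breaks. What is left must close again. N5-C3 forms, and the second product is a ring of three members that keeps the methylene group on C3.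

I commit to this list of changes. The four atoms C3, O1, C8 and N5 carry all of them. At the saddle point the reacting atoms form a ring of four atoms.

Now I need an energy, and I fix the convention: the level is B3LYP-D3(BJ)/def2-SVP in the gas phase and the energies are given in electronic energy, unless something else is named; a barrier is counted from the minimum at the reactant end of the path. The saddle point and the minima on both sides were optimised there. The other levels are single points on those structures.

My questions are these. How high is the barrier for this step? What does the number do when I go to another level? What does the step cost from end to end?

I take the shifts one level at a time. For the one, going from B3LYP-D3(BJ)/def2-SVP to M06-2X/def2-TZVP//B3LYP-D3(BJ)/def2-SVP, in electronic energy in the gas phase, raises the barrier, counted from the minimum at the reactant end of the path, by 1.7 kcal/mol. For the other, going from B3LYP-D3(BJ)/def2-SVP to ωB97M-V/def2-TZVP//B3LYP-D3(BJ)/def2-SVP, in electronic energy in the gas phase, raises the barrier, counted from the minimum at the reactant end of the path, by 1.2 kcal/mol.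

Next the barriers themselves, in the same order of levels. In the calculation, with the saddle point and the minima on both sides kept as optimised at B3LYP-D3(BJ)/def2-SVP, the barrier in electronic energy above the minimum at the reactant end of the path in the gas phase comes to 75.7 kcal/mol at B3LYP-D3(BJ)/def2-SVP, 77.4 kcal/mol at M06-2X/def2-TZVP and 76.9 kcal/mol at ωB97M-V/def2-TZVP.

That leaves the reaction energies. The geometry's own level yields a 34.6 kcal/mol reaction energy in electronic energy between the minima at the two ends of the path at B3LYP-D3(BJ)/def2-SVP in the gas phase. The next single point comes out as a 35.0 kcal/mol reaction energy in electronic energy between the minima at the two ends of the path at M06-2X/def2-TZVP//B3LYP-D3(BJ)/def2-SVP in the gas phase. The remaining single point comes to a 35.6 kcal/mol reaction energy in electronic energy between the minima at the two ends of the path at ωB97M-V/def2-TZVP//B3LYP-D3(BJ)/def2-SVP in the gas phase.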